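Which groups sit on the reacting atoms in `C1CC1/[CH:8]=[CH:5]/COC/[CH:1]=[CH:2]/[CH:9]=[CH2:7]>>C1CC1[C@H:8]1[CH2:7][CH:9]=[CH:2][C@H:1]2COC[C@@H:5]21`?

As drawn, from left to right, this step is an intramolecular Diels-Alder reaction.

The reactant is a single open-chain ether that carries both reacting parts. A methylene end, C7, is double-bonded to C9; C9 is singly bonded to C2, and C2 is double-bonded to C1. These four carbons are the diene. C8 and C5 share a separate double bond. C8 bears a cyclopropyl ring, and C5 bears a methylene group. That methylene group leads through the ether oxygen and a further methylene group to C1, so three atoms link C5 to C1.

Which bonds are new on the product side? C7-C8 forms, and C1-C5 forms.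

Which bonds are gone? No bond breaks outright as drawn, but the three double bonds of the reactant are lost. C7-C9, C2-C1 and C8-C5 each drops to a single bond, and C9-C2 rises to a double bond.

What is the product? It is one bicyclic ether. A six-membered ring of C8, C7, C9, C2, C1 and C5 shares C1-C5 with a five-membered ring that holds the oxygen. C1, C5 and C8 are stereocentres as drawn.

The two levels differ in how the energy is computed, not in the structures: the geometries are those of B3LYP-D3(BJ)/def2-SVP; the energies are electronic, in the gas phase; reaction energies are differences between the reactant and the product, each at its lowest located minimum.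

At M06-2X/def2-TZVP this step's reaction energy is -32.2 kcal/mol; at ωB97M-V/def2-TZVP it is -35.7 kcal/mol: the reaction energy shifts by -3.5 kcal/mol.

For this class (360 counted steps), the shift has its median at -3.2 kcal/mol; -4.0 kcal/mol to -2.5 kcal/mol holds eight of ten; this step is among those counted and lies inside that span.

On a further step of the class, take 3.2 kcal/mol off the value at M06-2X/def2-TZVP, and the result estimates that step's reaction energy at ωB97M-V/def2-TZVP, with a margin of 0.8 kcal/mol, that span's farthest reach from its median; that margin is on the change of level alone.

Worked on this step, -32.2 kcal/mol less 3.2 kcal/mol makes -35.4 kcal/mol, where ωB97M-V/def2-TZVP gives -35.7 kcal/mol; the difference, 0.3 kcal/mol, is inside the margin.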